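`C[CH2:4][OH:1].C[C@H](C1CCC1)[CH:3]=[O:9]>>C[CH:4]=[O:1].C[C@H](C1CCC1)[CH2:3][OH:9]`

`C[CH2:4][OH:1].COC(=O)C[C@H](C)[CH:3]=[O:9]>>C[CH:4]=[O:1].COC(=O)C[C@H](C)[CH2:3][OH:9]`

The two reactions shown share their class: either one, taken from left to right as drawn, is an uncatalysed transfer of two hydrogens from an alcohol to a carbonyl group.

Both reactions have ethanol on the left-hand side and acetaldehyde on the right-hand side, and the atoms whose bonds change carry the same labels in both. Beside ethanol on the left of each stands an aldehyde, with C3 as its carbonyl carbon and O9 as its carbonyl oxygen. Beside acetaldehyde on the right of each stands the matching primary alcohol. In ethanol, H4 sits on C4 and H1 on O1. The right-hand side has two bonds that the left-hand side has not, H4-C3 and H1-O9, and the two bonds H4-C4 and O1-H1 are gone. C4-O1 rises to a double bond, and C3-O9 drops to a single bond. The one group that is changed stands on the carbon next to C3. In the cyclobutyl member it is a four-membered carbon ring, joined through one ring carbon. In the (methoxycarbonyl)methyl member it is a methylene carbon bearing a methyl ester. On both sides of each reaction the group stands on no atom whose bonds change, nor next to one: one carbon lies between it and C3.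

Either member's reaction energy is a difference between the separate, relaxed molecules of the two sides: right-hand side less left-hand side; the four reaction energies are electronic energies, computed for the gas phase; reactants and products keep the structures optimised at B3LYP-D3(BJ)/def2-SVP, at whichever level their energy is computed; reaction energies are ranked with their signs, the more negative being the lower, and not ranked at 1.0 kcal/mol or less apart.

Taken at M06-2X/def2-TZVP, the reaction energy is -0.3 kcal/mol in the cyclobutyl member's case and -2.1 kcal/mol in the (methoxycarbonyl)methyl member's; the two differ by 1.8 kcal/mol, with the (methoxycarbonyl)methyl member the lower.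

For the reaction energy at ωB97M-V/def2-TZVP the calculation returns -0.5 kcal/mol for the cyclobutyl member and -2.0 kcal/mol for the (methoxycarbonyl)methyl member; the difference comes to 1.5 kcal/mol, and the lower value belongs to the (methoxycarbonyl)methyl member.

Subtracting the cyclobutyl member's reaction energy from the (methoxycarbonyl)methyl member's gives the energy of a formal exchange: the (methoxycarbonyl)methyl member's reaction forwards, the cyclobutyl member's backwards.

Between M06-2X/def2-TZVP and ωB97M-V/def2-TZVP the shifts in reaction energy are -0.2 kcal/mol for the cyclobutyl member, +0.1 kcal/mol for the (methoxycarbonyl)methyl member: the difference goes from -1.8 kcal/mol to -1.5 kcal/mol, a change of 0.3 kcal/mol.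

From 225 reactions of this class 249 pairs were formed and counted: 0.2 kcal/mol is the median size of a difference's change, 0.2 kcal/mol that of a reaction energy's shift; in eight pairs out of ten the change is 0.4 kcal/mol or less; ranking is possible at M06-2X/def2-TZVP for 154 pairs: at ωB97M-V/def2-TZVP the ranking comes out the same in 150, opposite in none, too close to call in 4; that count includes this pair.

Looking ahead to the next pair of this class, estimate the difference at ωB97M-V/def2-TZVP by the one at M06-2X/def2-TZVP; eight times out of ten the two lie within 0.4 kcal/mol; of the 154 ranked pairs the ranking survives in 150; single reaction energies are shifted no more than differences in this class: 0.2 kcal/mol against 0.2 kcal/mol in the median; the counts compare one setting with the other and give no verdict on either level.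

The rule, applied to this pair, misses by 0.3 kcal/mol, within the 0.4 kcal/mol allowed; the ranking is the same both times: the (methoxycarbonyl)methyl member lies lower at M06-2X/def2-TZVP and at ωB97M-V/def2-TZVP.

How often such an estimate holds was counted on some computed cases of the class; for further cases it may hold less often.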